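The ring in which the bonds change holds four atoms at the saddle point of `C/[CH:1]=[C:4](C)\[C:7](N)=[C:2](/N)O>>C[C@H:1]1[C@@:2](N)(O)[C:7](N)=[C:4]1C`: C1, C4, C7 and C2.

In the drawn reactant C1 carries a methyl group and a hydrogen, and C4 a methyl group. C7 carries an amino group, and C2 an amino group and a hydroxyl group. Two double bonds, C4-C1 and C2-C7, are joined by the single bond C7-C4. C2-C1 forms, so a ring of four carbons closes in the product. C2-C7 drops to a single bond, C4-C1 drops to a single bond, and C7-C4 rises to a double bond.

The saddle point and the minima on both sides were optimised at B3LYP-D3(BJ)/def2-SVP in the gas phase. Every other level here is a single point on those geometries.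

How high is the barrier on the level of the geometry itself? Barriers are counted from the minimum at the reactant end of the path; unless something else is named they are given in electronic energy, in the gas phase, at B3LYP-D3(BJ)/def2-SVP. On that footing the ring closure has a 46.5 kcal/mol barrier in electronic energy above the minimum at the reactant end of the path at B3LYP-D3(BJ)/def2-SVP in the gas phase.

What does B3LYP/def2-SVP give for the same saddle point? On those geometries the calculation yields a 46.6 kcal/mol barrier in electronic energy above the minimum at the reactant end of the path at B3LYP/def2-SVP//B3LYP-D3(BJ)/def2-SVP in the gas phase.

And M06-2X/def2-TZVP? Here the ring closure comes out with a 49.5 kcal/mol barrier in electronic energy above the minimum at the reactant end of the path at M06-2X/def2-TZVP//B3LYP-D3(BJ)/def2-SVP in the gas phase.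

What remains for ωB97M-V/def2-TZVP? The last single point returns a 47.9 kcal/mol barrier in electronic energy above the minimum at the reactant end of the path at ωB97M-V/def2-TZVP//B3LYP-D3(BJ)/def2-SVP in the gas phase.

How far apart do the two ends of the path lie? The optimised minima have a reaction energy of 14.0 kcal/mol in electronic energy between the minima at the two ends of the path at B3LYP-D3(BJ)/def2-SVP in the gas phase. Their single points in the same order bring a reaction energy of 13.2 kcal/mol in electronic energy between the minima at the two ends of the path at B3LYP/def2-SVP//B3LYP-D3(BJ)/def2-SVP in the gas phase. Next comes a reaction energy of 11.2 kcal/mol in electronic energy between the minima at the two ends of the path at M06-2X/def2-TZVP//B3LYP-D3(BJ)/def2-SVP in the gas phase. The list closes with a reaction energy of 9.1 kcal/mol in electronic energy between the minima at the two ends of the path at ωB97M-V/def2-TZVP//B3LYP-D3(BJ)/def2-SVP in the gas phase.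

How large is each shift of the barrier against the level of the geometry? The dispersion term comes first, as a piece of that level itself. At B3LYP-D3(BJ)/def2-SVP, in electronic energy, the D3(BJ) dispersion term moves the barrier, counted from the minimum at the reactant end of the path, by 0.1 kcal/mol, which counts as about the same.

Then the two remaining single points, in the same order. Going from B3LYP-D3(BJ)/def2-SVP to M06-2X/def2-TZVP//B3LYP-D3(BJ)/def2-SVP, in electronic energy in the gas phase, raises the barrier, counted from the minimum at the reactant end of the path, by 3.0 kcal/mol. The other one stands on its own line: going from B3LYP-D3(BJ)/def2-SVP to ωB97M-V/def2-TZVP//B3LYP-D3(BJ)/def2-SVP, in electronic energy in the gas phase, raises the barrier, counted from the minimum at the reactant end of the path, by 1.4 kcal/mol.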